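`c1ccc(O[C:6](/[CH:8]=[CH:7]\[CH:9]=[CH2:3])=[CH2:5])cc1>>c1ccc(O[C:6]2=[CH:8][CH:7]=[CH:9][CH2:3][CH2:5]2)cc1`

`CCC(=O)[C:6](/[CH:8]=[CH:7]\[CH:9]=[CH2:3])=[CH2:5]>>CCC(=O)[C:6]1=[CH:8][CH:7]=[CH:9][CH2:3][CH2:5]1`

The two reactions shown share their class: either one, taken from left to right as drawn, is a 6 pi electrocyclic ring closure.

What stays the same in both reactions is the chain of six carbons, running C5, C6, C8, C7, C9, C3. On the left-hand side, in the phenoxy member and the propanoyl member alike, this chain is open and carries three double bonds, with a methylene end at C3 and another at C5. On the right-hand side those two ends are joined, and the same six carbons make a six-membered ring with two double bonds. The one new bond between atoms that were apart is C3-C5, which forms between the methylene ends. C6-C5 drops to a single bond, C7-C8 drops to a single bond, and C3-C9 drops to a single bond. C8-C6 rises to a double bond, and C9-C7 rises to a double bond. The one group that changes is the one on C6. In the phenoxy member it is joined through its oxygen, which carries a phenyl ring; in the propanoyl member it is joined through its carbonyl carbon, which carries an ethyl chain. On both sides of each reaction the group sits directly on C6, an atom whose bonds change, and C6 is next to C5, one end of the new bond.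

The structures of reactants and products were optimised once, in the gas phase, and both media use them; the four reaction energies are electronic energies, computed at B3LYP-D3(BJ)/def2-SVP; for both members the reaction energy is taken between the reactant and the product, each at its lowest located minimum, right-hand side less left-hand side; lower means more negative or less positive, and a lower member is named only where the two differ by more than 1.0 kcal/mol.

For the reaction energy in the gas phase the calculation returns -19.0 kcal/mol for the phenoxy member and -24.1 kcal/mol for the propanoyl member: a difference of 5.1 kcal/mol, and the propanoyl member lies lower.

In a conductor-like polarizable continuum model of acetonitrile the phenoxy member shows a reaction energy of -18.7 kcal/mol, the propanoyl member one of -23.8 kcal/mol; the two differ by 5.1 kcal/mol, with the propanoyl member the lower.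

The propanoyl member's reaction energy less the phenoxy member's equals the energy of an exchange on paper, in which the propanoyl member's reaction runs forwards and the phenoxy member's backwards.

On going from the gas phase to the conductor-like model of acetonitrile the reaction energy of the phenoxy member shifts by +0.3 kcal/mol, the one of the propanoyl member by +0.3 kcal/mol: the difference stays at -5.1 kcal/mol, the same to the tenth.

From 88 reactions of this class 108 pairs were formed and counted: signs aside, the median is 0.4 kcal/mol for a reaction energy's shift and 0.2 kcal/mol for a difference's change, and 0.6 kcal/mol bounds the change in eight pairs out of ten; of 81 pairs with a lower member in the gas phase, that member is still the lower in the conductor-like model of acetonitrile in 73, the other one in none, and the call is too close in 8; this pair is part of that count.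

Given a further pair from this class, no correction is applied: the difference in the gas phase is taken over in the conductor-like model of acetonitrile, and eight times out of ten that misses by 0.6 kcal/mol or less; of the 81 ranked pairs the ranking survives in 73; for a single reaction energy the median shift is 0.4 kcal/mol, two times the difference's 0.2 kcal/mol or more; the counts compare one setting with the other and give no verdict on the continuum model.

The rule holds exactly here: the difference is the same to the tenth at both settings; the propanoyl member stays the lower member, in the gas phase and in the conductor-like model of acetonitrile.

How often such an estimate holds was counted on some computed cases of the class; for further cases it may hold less often.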